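The forecaster thought of the energy gained between the two ends of the step before anything else. The two ends are `C[C:4](C)(/[CH:6]=[CH:2]/c1ccccc1Cl)[O:9][C:5]#[N:1]>>C[C:4](C)=[CH:6][C@@H:2](c1ccccc1Cl)[N:1]=[C:5]=[O:9]`.

The step drawn here, read from left to right, is a [3,3]-sigmatropic rearrangement of an allylic cyanate or thiocyanate to an isocyanate or isothiocyanate.

What can be read off the drawing? On the left, O9 is bonded to C4 and to C5. C4 carries two methyl groups, C5 is triple-bonded to N1, and C4 is joined to C6. C6 is double-bonded to C2, which bears the chlorophenyl ring. On the right, N1 is bonded to C2 and to C5, and C5 is double-bonded to O9. Thus N1-C2 forms and O9-C4 breaks in the same step, C6-C2 drops to a single bond, N1-C5 drops to a double bond, and C4-C6 and C5-O9 rise to double bonds.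

What should a reader of these structures foresee? The forecaster reasoned that the isocyanate on the right should be far more stable than the cyanate on the left. It argued that so strong a drop in energy should give a transition state resembling the reactant. The forecaster concluded that the transition state would be early. It reasoned that the two methyl groups on C4 should let O9-C4 stretch easily. It expected those methyl groups to support positive charge on C4. The forecaster pictured a cyclic transition state with O9-C4 on its way to breaking. It expected N1-C2 to be still long at that point. The forecaster assumed that the tertiary and benzylic substitution should bring the barrier down from that of an unsubstituted allyl cyanate. It guessed a figure for the barrier and a figure for each of the two distances.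

How high is the barrier? The setting, unless another is named: electronic energy, ωB97M-V/def2-TZVP//B3LYP-D3(BJ)/def2-SVP, the gas phase, with a barrier measured from the reactant at its lowest located minimum. One set of structures, the saddle point and the minima on both sides as optimised at B3LYP-D3(BJ)/def2-SVP, gives a barrier in electronic energy above the reactant at its lowest located minimum in the gas phase of 9.5 kcal/mol at B3LYP-D3(BJ)/def2-SVP, 12.0 kcal/mol at B3LYP/6-31G(d), 9.4 kcal/mol at B3LYP-D3(BJ)/6-31G(d), 13.2 kcal/mol at PBE0-D3(BJ)/def2-SVP and 15.8 kcal/mol at ωB97M-V/def2-TZVP. The blind forecast of 22.0 kcal/mol for the barrier in electronic energy above the reactant at its lowest located minimum at ωB97M-V/def2-TZVP//B3LYP-D3(BJ)/def2-SVP in the gas phase turned out 6.2 kcal/mol too high.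

What separates the two ends of the step? Between them the calculation finds a -21.8 kcal/mol reaction energy at ωB97M-V/def2-TZVP//B3LYP-D3(BJ)/def2-SVP in the gas phase, in electronic energy, between the reactant and the product, each at its lowest located minimum.

What kind of path links these ends? The path runs in one stage. The saddle point on it has a single imaginary frequency of 168i cm-1, and the reacting atoms there form a ring of six atoms. Of the stretching of the two forming and breaking bonds in the imaginary mode, O9-C4 makes up 66%.

How long is the bond that breaks? The reactant end of the path has O9-C4 measuring 1.51 Å at the reactant end of the path, and the saddle point has O9-C4 measuring 2.14 Å at the transition state. The forecast of 2.05 Å for O9-C4 turned out 0.09 Å too short, which counts as a hit.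

How long is the bond that forms? The product end of the path has N1-C2 measuring 1.45 Å at the product end of the path, and the saddle point has N1-C2 measuring 2.60 Å at the transition state. The forecast of 2.25 Å for N1-C2 turned out 0.35 Å too short.

How far has each bond come at the saddle point? By bond order is meant the Wiberg bond order in the IAO basis, by charge the IAO charge, at B3LYP-D3(BJ)/def2-SVP. The optimised structure has a bond order of 0.12 for N1-C2 at the transition state and a bond order of 0.25 for O9-C4. The rest of the ring has a bond order of 1.50 for C5-O9 and a bond order of 1.35 for C4-C6. The same structure also has a bond order of 2.41 for N1-C5 and a bond order of 1.52 for C6-C2. N1-C2 has covered 12% of the way to its product bond order, and O9-C4 has covered 69% of the way to its product bond order. At the transition state, N1-C2 is less advanced than O9-C4. The two forming and breaking bonds have made 40% of their change in bond order on average at the transition state. The blind forecast that the transition state would be early does not hold: the saddle point is central.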